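In `COC(=O)CC[C:1](=[O:6])[CH2:4][SiH3:8]>>COC(=O)CC[C:1]([O:6][SiH3:8])=[CH2:4]`, the (methoxycarbonyl)methyl member, and `c1cc(C[C:1](=[O:6])[CH2:4][SiH3:8])ccn1>>c1cc(C[C:1]([O:6][SiH3:8])=[CH2:4])ccn1`, the 4-pyridyl member, a silyl group sits on C4, next to the carbonyl carbon C1 with its oxygen O6. Silicon moves from C4 to O6: the new bond Si8-O6 forms and Si8-C4 breaks, C4-C1 rises to a double bond and C1-O6 drops to a single bond. The one change lies on the far side of C1, on no atom that gains or loses a bond. Two methylene groups separate the ester group from C1, and one methylene separates the 4-pyridyl ring from C1.

The forecaster reasoned that negative charge would gather across O6, C1 and C4 as the silicon-carbon bond stretched. It judged the inductive pull of the distant ester group to be weak. The ring should be the stronger inductive acceptor and should stabilise that charge in the transition state; it should also make O6 a poorer donor toward silicon. The forecaster expected these two effects to cancel largely. It concluded that stabilisation of the charge would outweigh the loss of donor ability by a small margin. It expected the two barriers to be very close, with that of the 4-pyridyl member the lower.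

The level is ωB97M-V/def2-TZVP//B3LYP-D3(BJ)/def2-SVP in the gas phase and the energies are given in electronic energy, unless something else is named; a barrier is counted from the reactant at its lowest located minimum. The blind forecast that the two barriers would come out about the same does not hold: the barrier in electronic energy above the reactant at its lowest located minimum at ωB97M-V/def2-TZVP//B3LYP-D3(BJ)/def2-SVP in the gas phase for the (methoxycarbonyl)methyl member, 28.1 kcal/mol, is lower than that for the 4-pyridyl member, 29.6 kcal/mol. On the size of the separation, the blind forecast of 0.7 kcal/mol for the gap between the two barriers in electronic energy above the reactant at its lowest located minimum at ωB97M-V/def2-TZVP//B3LYP-D3(BJ)/def2-SVP in the gas phase came out 0.8 kcal/mol too small. Set member against member in the calculation, the barrier in electronic energy above the reactant at its lowest located minimum at ωB97M-V/def2-TZVP//B3LYP-D3(BJ)/def2-SVP in the gas phase of the 4-pyridyl member lies 1.5 kcal/mol above that of the (methoxycarbonyl)methyl member.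

The transition states come next, with Si8-O6 and Si8-C4 the bonds to ask about. The bond orders are of Wiberg's kind, in the IAO basis, at B3LYP-D3(BJ)/def2-SVP. The transition state is central in both members. Across the pair, the two members are about the same in the Si8-O6 distance, the Si8-C4 distance, the mean share of their change in bond order that the two forming and breaking bonds have made and the synchronicity, all at the transition state.

At the end of the step, the reaction energy in electronic energy between the separate, relaxed molecules of the two sides at ωB97M-V/def2-TZVP//B3LYP-D3(BJ)/def2-SVP in the gas phase for the 4-pyridyl member, -7.1 kcal/mol, is lower than that for the (methoxycarbonyl)methyl member, -6.0 kcal/mol. A second pair of barriers stands beside the first: the (methoxycarbonyl)methyl member has a 32.2 kcal/mol barrier in electronic energy above the reactant at its lowest located minimum at B3LYP-D3(BJ)/def2-SVP in the gas phase for the (methoxycarbonyl)methyl member. The 4-pyridyl member has a 33.2 kcal/mol barrier in electronic energy above the reactant at its lowest located minimum at B3LYP-D3(BJ)/def2-SVP in the gas phase for the 4-pyridyl member.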